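Question: which bonds does the step `COC(OC)C(C)(C)[c:2]1[n:3][s:9][c:6](=O)[o:7]1>>COC(OC)C(C)(C)[C:2]#[N+:3][S-:9].O=[C:6]=[O:7]` change, between which atoms, and what does the calculation give for it?

As drawn, from left to right, this step is a loss of carbon dioxide from a 1,3,4-oxathiazol-2-one to a nitrile sulfide.

C2, a ring carbon, bears a carbon that carries two methyl groups and a dimethoxymethyl group. C6, the other ring carbon, bears an exocyclic carbonyl oxygen. The ring neighbours of C2 are N3 and O7, and those of C6 are S9 and O7, with O7 bridging the two ring carbons. The reactant holds one ring of five members, and no ring atom carries hydrogen. The left side is this single molecule; the right side holds two, the open-chain nitrile sulfide and carbon dioxide. The chain of the nitrile sulfide ends in S9, which bears a formal negative charge, bonded to N3, which bears a formal positive charge. Carbon dioxide has C6 between O7 and the carbonyl oxygen, with a double bond to each. C2-O7 breaks and S9-C6 breaks, which opens the ring at two places and severs C6 and O7 from it as one unit. No new bond joins atoms that were apart in the reactant. C2-N3 is a triple bond on the product side.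

Electronic energies in the gas phase are used throughout; both levels are run on one set of geometries, from B3LYP-D3(BJ)/def2-SVP; each reaction energy is taken between the separate, relaxed molecules of the two sides.

The reaction energy of this step is 9.8 kcal/mol at B3LYP/def2-SVP, 15.2 kcal/mol at B3LYP-D3(BJ)/def2-SVP; the shift is +5.4 kcal/mol.

In this class, with 261 steps counted, the median shift is +4.8 kcal/mol, with eight of ten between +4.5 kcal/mol and +5.3 kcal/mol; this step, one of those counted, lies over that span.

On a further step of the class, the class's rule gives its reaction energy at B3LYP-D3(BJ)/def2-SVP as the one at B3LYP/def2-SVP plus 4.8 kcal/mol, allowing 0.5 kcal/mol, as far as that span reaches from the median; the margin is on the shift between the two levels alone, not on how accurate either level is.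

This step by the rule: 9.8 kcal/mol plus 4.8 kcal/mol comes to 14.6 kcal/mol; the value computed at B3LYP-D3(BJ)/def2-SVP is 15.2 kcal/mol, a gap of 0.6 kcal/mol, outside the margin.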